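`CCO[C:5]1=[C:9](C(=O)OC)[C@H:3]2O[C@@H:4]1[CH:6]=[CH:1]2`

I start from the drawing, group by group. C5 carries an ethoxy group, and C9 carries a methyl ester. C5 and C9 are joined by a double bond, and each is tied to a bridgehead carbon: C5 to C4 and C9 to C3. So the ethoxy group stands next to C4 and the ester stands next to C3. The bridgeheads C3 and C4 each carry one hydrogen, and both are bonded to the bridging oxygen. Each also holds one end of the second double bond, which has no substituents: C3 is joined to C1, C4 to C6, and C1 and C6 are the doubly bonded pair. The reaction as drawn is `CCO[C:5]1=[C:9](C(=O)OC)[C@H:3]2O[C@@H:4]1[CH:6]=[CH:1]2>>CCO[C:5]#[C:9]C(=O)OC.o1[cH:3][cH:1][cH:6][cH:4]1`.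

As drawn, from left to right, this step is a retro-Diels-Alder loss of an alkyne from a 7-oxanorbornadiene to a furan.

To get there, C3-C9 and C4-C5 must break. The oxygen bridge stays with C3, C1, C6 and C4, and those five atoms make up the furan. The furan is a five-membered ring. C5 and C9 leave as the two inner carbons of the alkyne, joined by a triple bond, with the ethoxy group on one and the ester on the other. Both breaking bonds tie this same two-carbon unit to the ring, and its two ends carry different groups. Two things are open for me: where the top of the climb lies, and how the two breaking bonds share the work.

For what comes, the level is B3LYP-D3(BJ)/def2-SVP in the gas phase and the energies are given in electronic energy, unless something else is named; a barrier is counted from the minimum at the reactant end of the path. Charges are IAO charges and bond orders are Wiberg bond orders in the IAO basis.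

The atoms to watch are C3, C9, C4 and C5. 1% into the stretch of the path in which the bonds change, the electronic energy at B3LYP-D3(BJ)/def2-SVP in the gas phase stands at 9.7 kcal/mol above the minimum at the reactant end of the path; C3-C9 is 1.67 Å long (bond order 0.89), C4-C5 is 1.62 Å long (0.90).

Where does the transition state lie? The transition state lies at 49% of the stretch of the path in which the bonds change. Judged by how far the bond changes have come, the transition state is late. The climb to it comes out as a barrier of 41.7 kcal/mol in electronic energy above the minimum at the reactant end of the path at B3LYP-D3(BJ)/def2-SVP in the gas phase. Beside that stands a barrier of 47.7 kcal/mol in electronic energy above the minimum at the reactant end of the path at ωB97M-V/def2-TZVP//B3LYP-D3(BJ)/def2-SVP in the gas phase.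

Do C3-C9 and C4-C5 change together or one after the other? C3-C9 is half changed at 39% of the stretch of the path in which the bonds change, and C4-C5 is half changed at 41% of that stretch. The path has a single stage.

The next look goes to the same four atoms, C3, C9, C4 and C5. 97% into the stretch of the path in which the bonds change, the electronic energy at B3LYP-D3(BJ)/def2-SVP in the gas phase stands at 32.1 kcal/mol above the minimum at the reactant end of the path; C3-C9 is 2.70 Å long (bond order 0.05), C4-C5 is 2.66 Å long (0.05). At 97% of that stretch the path is not yet at its end: the energy there lies 10.7 kcal/mol above the minimum at the product end of the path. The step carries a reaction energy of 21.4 kcal/mol in electronic energy between the minima at the two ends of the path at B3LYP-D3(BJ)/def2-SVP in the gas phase.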